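What actually happens when this four-membered ring comes open, and how high is the climb?

Begin with the bonds that have to change in `CO[C:6]1=[N:5][C@@H:4](C)[CH2:9]1>>CO[C:6](/[N:5]=[CH:4]/C)=[CH2:9]`: C9-C4 breaks, C9-C6 rises to a double bond, N5-C4 rises to a double bond, and C6-N5 drops to a single bond. No bond appears between atoms that were apart in the reactant. C9-C4 is the one link that is lost, and the other three links stay in place with a changed order.

The step drawn here, read from left to right, is a four-electron ring opening of a 1-azetine.

Now read the two structures slowly. The reactant is a four-membered ring with one nitrogen in it. Going round the ring, you meet C4, N5, C6 and C9. The methoxy group stands on C6. The methyl group stands on C4, which also carries one hydrogen and is the stereocentre of the ring. C9 is the methylene group of the ring, joined to C4 and to C6. In the product the same four atoms form an open chain: C9 is a methylene end on C6, C6 still bears the methoxy group and is joined to N5, and N5 is joined to C4, which still bears the methyl group.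

That leaves several open questions. How high is the barrier on the way from the ring to the chain? Where along the path does the transition state lie? How many stages does the path have? And how does the change in C9-C4 run along that path?

A word on the energies: what follows is electronic energy at B3LYP-D3(BJ)/def2-SVP in the gas phase wherever nothing else is named, with each barrier counted from the minimum at the reactant end of the path. By bond order is meant the Wiberg bond order in the IAO basis.

Now walk the path from the ring end. The bond to watch is C9-C4, the link that has to break. Look at its length and its bond order at each point.

4% into the stretch of the path in which the bonds change, the electronic energy at B3LYP-D3(BJ)/def2-SVP in the gas phase stands at 15.7 kcal/mol above the minimum at the reactant end of the path; C9-C4 is 1.78 Å long (bond order 0.91).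

Next, go to the top of the path. How high is it? The calculation finds a barrier in electronic energy above the minimum at the reactant end of the path at B3LYP-D3(BJ)/def2-SVP in the gas phase that comes to 34.2 kcal/mol. Beside it stands a barrier in electronic energy above the minimum at the reactant end of the path at ωB97M-V/def2-TZVP//B3LYP-D3(BJ)/def2-SVP in the gas phase that comes to 37.8 kcal/mol.

Where does that top sit along the stretch? The transition state comes at 41% of the stretch of the path in which the bonds change. Judged by how far the bond changes have come, the transition state is central. And how many stages does the path have? The path has a single stage.

Now return to the breaking bond. At what point of the stretch is C9-C4 midway through its change? C9-C4 reaches half of its change at 43% of the stretch of the path in which the bonds change.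

Go on past the top and read the same bond again. 50% into the stretch of the path in which the bonds change, the electronic energy at B3LYP-D3(BJ)/def2-SVP in the gas phase stands at 32.9 kcal/mol above the minimum at the reactant end of the path; C9-C4 is 2.25 Å long (bond order 0.42).

At 50% of that stretch the path is not yet at its end: the energy there lies 30.7 kcal/mol above the minimum at the product end of the path. The step has a reaction energy of 2.2 kcal/mol in electronic energy between the minima at the two ends of the path at B3LYP-D3(BJ)/def2-SVP in the gas phase.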